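Drawn reaction, `O=[C:7]1[CH2:1][C:2]1(O)O>>O=[C:7]=[CH:1][CH:2](O)O`: on the reacting carbons sit a ketone carbonyl at C7, two hydroxyl groups at C2, and two hydrogens at C1, H1 being one of them. Sorted by what happens to the bonds, this step stands with steps that start from one molecule, from two public data sets, recomputed at one level, in which likewise a carbon-hydrogen bond forms, a carbon-carbon bond breaks, a carbon-hydrogen bond breaks and a carbon-carbon single bond becomes a double bond. In the steps of one class the same bonds change and the same ones share an atom; the members have at most 10 non-hydrogen atoms. The reactant `O=[C:7]1[CH2:1][C:2]1(O)O` is a cyclopropanone, with C1, C2 and C7 joined in a three-membered ring. C7 and C2 carry no hydrogen there, and C1 is the ring's only methylene carbon. C1 and C2 are neighbours in the ring, and H1 changes carbon between them: the C1-H1 bond breaks and the C2-H1 bond forms, in the same step. Also in the same step, the C2-C7 bond breaks, which opens the ring. The C1-C7 bond rises to a double bond. At the saddle point the reacting atoms C1, C2, C7 and H1 form a ring of four atoms. The product `O=[C:7]=[CH:1][CH:2](O)O` is an open-chain ketene: C7 now bears two double bonds, one to oxygen and one to C1, C1 bears one hydrogen, and C2 bears the former H1 beside its two hydroxyl groups. Both barriers count from the minimum at the reactant end of the path, at B3LYP-D3(BJ)/def2-SVP, with geometries and harmonic frequencies of that level, as an ideal gas at 298.15 K and 1 atm; in this class one molecule passes through the saddle point. A Gibbs free energy of activation adds to the electronic barrier the changes in zero-point energy, thermal enthalpy and, times minus the temperature, entropy. This step's barrier goes from 58.5 kcal/mol in electronic energy to 56.0 kcal/mol in free energy: by -2.5 kcal/mol. -3.1 kcal/mol is the median correction over 270 of the class's steps, and -6.1 kcal/mol to -2.0 kcal/mol holds four in five of them; the step told here lies inside that range. For a further step of the class: its electronic barrier less 3.1 kcal/mol, margin 3.0 kcal/mol: enough in at least four of five counted steps. Here: 58.5 kcal/mol less 3.1 kcal/mol leaves 55.4 kcal/mol, against 56.0 kcal/mol computed: 0.6 kcal/mol apart, inside the margin.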